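`COC[C:9]1([C:1](=O)[N:6]=[N+:4]=[N-:3])CC1>>COC[C:9]1([N:6]=[C:1]=O)CC1.[N:4]#[N:3]`

`O=C[C:9]1([C:1](=O)[N:6]=[N+:4]=[N-:3])CC1>>[N:3]#[N:4].O=C[C:9]1([N:6]=[C:1]=O)CC1`

Taken from left to right as drawn, the one reaction is a Curtius rearrangement and so is the other.

The single change between the two structures is the group on C9: a methoxymethyl group in the methoxymethyl member, a formyl group in the formyl member. On the left-hand side of each reaction stands one molecule, a cyclopropane ring in which C9 carries that group and an acyl azide chain: C9 is bonded to the carbonyl carbon C1, C1 to N6, N6 to N4, and N4 to the terminal nitrogen N3. On the right-hand side stand two molecules. One is an isocyanate, in which C9 carries N6 and N6 is double-bonded to C1; the other is dinitrogen, made of N4 and N3. The same bonds change in both members. C9-N6 is new on the right-hand side; C9-C1 and N6-N4 are gone. C1-N6, drawn single on the left-hand side, is drawn double on the right-hand side, and N4-N3, drawn double on the left-hand side, is drawn triple on the right-hand side. The varied group stands directly on C9, an atom whose bonds change, on both sides of each reaction.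

Lower means more negative or less positive, and a lower member is named only where the two differ by more than 1.0 kcal/mol; the reaction energies compared come from the single level B3LYP-D3(BJ)/def2-SVP, for the gas phase; the four numbers rest on the structures optimised at B3LYP-D3(BJ)/def2-SVP, on which the harmonic frequencies are computed at the same level; either member's reaction energy is a difference between the separate, relaxed molecules of the two sides: right-hand side less left-hand side; free energy is meant at 298.15 K, with each molecule as an ideal gas at 1 atm; one molecule ends as two in both reactions: translation and rotation are gained at the cost of vibration, a gain of entropy that the free energy counts and the electronic energy does not. Taken in electronic energy, the reaction energy is -41.7 kcal/mol in the methoxymethyl member's case and -43.1 kcal/mol in the formyl member's, so that the formyl member lies 1.4 kcal/mol lower. The reaction energies in free energy are -54.0 kcal/mol (the methoxymethyl member) and -55.4 kcal/mol (the formyl member): the formyl member is lower in reaction energy by 1.4 kcal/mol. Subtracting the methoxymethyl member's reaction energy from the formyl member's gives the energy of a formal exchange: the formyl member's reaction forwards, the methoxymethyl member's backwards. On going from electronic energy to free energy the reaction energy of the methoxymethyl member shifts by -12.3 kcal/mol, the one of the formyl member by -12.3 kcal/mol; the difference is -1.4 kcal/mol both times: unchanged to the tenth. For 297 pairs from 203 reactions of the class, the median sizes are 12.7 kcal/mol for the shift of a reaction energy and 0.4 kcal/mol for the change of a difference; in eight pairs out of ten the change stays at 0.8 kcal/mol or less; a lower member is named in electronic energy in 148 pairs; in free energy that member stays lower in 126, gives way in none, and the call is too close in 22; this pair is part of that count. If a further pair from the class is to be judged, the difference in electronic energy is kept as the estimate in free energy, with 0.8 kcal/mol either way covering eight cases out of ten; of the 148 ranked pairs the ranking survives in 126; the 0.4 kcal/mol of a difference compares with 12.7 kcal/mol for a reaction energy on its own: at least double; agreement between the two settings is counted; the accuracy of the harmonic treatment is a separate matter. In this pair the difference is the same to the tenth at both settings, within the rule's 0.8 kcal/mol; and the formyl member keeps the lower reaction energy from electronic energy to free energy.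

How often such an estimate holds was counted on some computed cases of the class; for further cases it may hold less often.

The electronic reaction energies are better taken from ωB97M-V/def2-TZVP, which on the same geometries gives -51.2 kcal/mol for the methoxymethyl member and -52.1 kcal/mol for the formyl member.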